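`CO[C:3]1=[CH:1][C:5](C)(C)[S:8][CH:9]=[CH:7]1>>CO/[C:3]([CH:1]=[C:5](C)C)=[CH:7]/[CH:9]=[S:8]`

`C[C:5]1(C)[CH:1]=[C:3](c2ccc(Br)cc2)[CH:7]=[CH:9][S:8]1>>C[C:5](C)=[CH:1]/[C:3](c1ccc(Br)cc1)=[CH:7]\[CH:9]=[S:8]`

As drawn, from left to right, either reaction is a six-electron ring opening of a 2H-thiopyran, in which the bond from sulfur to the saturated ring carbon breaks, to an open-chain thiocarbonyl compound with a cis middle double bond.

The single change between the two structures is the group on C3: a methoxy group, bound through its oxygen, in the methoxy member, and a 4-bromophenyl group, bound through a ring carbon, in the 4-bromophenyl member. The rest of the two molecules is the same. Each reactant is a six-membered ring of five carbons and one sulfur. Sulfur S8 is bonded to C9 and to C5, and C5 carries two methyl groups and no hydrogen. The two ring double bonds lie between C1 and C3 and between C7 and C9, and C1, C7 and C9 each carry one hydrogen.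

In both reactions S8-C5 breaks, and no bond forms between atoms that were unconnected in the reactant. As drawn, C5-C1, C3-C7 and S8-C9 each rise to a double bond, while C1-C3 and C7-C9 each drop to a single bond. The changed group stands on neither end of the breaking bond: C3 lies two bonds from C5, through C1, and three bonds from S8, through C7 and C9. C3 gains no bond and loses none, and its two chain bonds change order. Each product is an open chain. One end is the carbon-sulfur double bond between C9 and S8, the other is C5, doubly bonded to C1 and still carrying its two methyl groups, and C3 retains the methoxy or 4-bromophenyl group in the middle of the chain.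

A gap is called only where it is larger than 1.0 kcal/mol; the two barriers have the same kind of zero: the reactant at its lowest located minimum; the geometries come from B3LYP-D3(BJ)/def2-SVP for both levels; the kind of energy and the medium stay the same throughout: electronic energy, in the gas phase.

At M06-2X/def2-TZVP one finds a barrier of 26.1 kcal/mol for the methoxy member and of 30.5 kcal/mol for the 4-bromophenyl member: the methoxy member has the lower barrier, by 4.4 kcal/mol.

At ωB97M-V/def2-TZVP the calculation gives 27.2 kcal/mol for the methoxy member and 32.0 kcal/mol for the 4-bromophenyl member; the methoxy member's is the lower by 4.8 kcal/mol.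

From M06-2X/def2-TZVP to ωB97M-V/def2-TZVP the methoxy member's barrier moves by +1.1 kcal/mol and the 4-bromophenyl member's by +1.5 kcal/mol; the gap, the 4-bromophenyl member's barrier less the methoxy member's, goes from +4.4 kcal/mol to +4.8 kcal/mol: a move of 0.4 kcal/mol.

For the 263 pairs counted in this class, which 242 reactions make up, 1.2 kcal/mol is the median size of a barrier's move and 0.2 kcal/mol that of a gap's; eight of ten gaps move by 0.4 kcal/mol or less; among the 154 pairs with a called gap at M06-2X/def2-TZVP the order is the same at ωB97M-V/def2-TZVP for 148, the other way round for none and too close to call for 6; this pair is among those counted.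

Turning to a further pair of the class, the gap at M06-2X/def2-TZVP carries over to ωB97M-V/def2-TZVP as it is, within 0.4 kcal/mol in eight cases of ten; against a gap's 0.2 kcal/mol, a barrier's own median move is 1.2 kcal/mol: twice as much or more; these numbers are on the change of level alone, not on how true either level is.

With 0.4 kcal/mol, the move of this pair's gap lies within the allowance of 0.4 kcal/mol; the pair's order holds: the methoxy member has the lower barrier at M06-2X/def2-TZVP and at ωB97M-V/def2-TZVP.

How often such an estimate holds was counted on some computed cases of the class; for further cases it may hold less often.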